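What can be read off before any calculation? The diazo compound `CC(=O)[CH:5]=[N+:6]=[N-:3]` has its acetyl group on C5, and N6 joins C5 to the terminal nitrogen N3. The alkyne `C[C:2]#[C:9]CO` has a methyl group on C2 and a hydroxymethyl group on C9. Nothing in the drawing says which alkyne carbon meets C5, and both branches of the fork have to be written out.

Path 1 is `CC(=O)[CH:5]=[N+:6]=[N-:3].C[C:2]#[C:9]CO>>CC(=O)[C@H:5]1[N:6]=[N:3][C:9](CO)=[C:2]1C`: C5-C2 forms and N3-C9 forms. Path 2 is `CC(=O)[CH:5]=[N+:6]=[N-:3].C[C:2]#[C:9]CO>>CC(=O)[C@@H:5]1[N:6]=[N:3][C:2](C)=[C:9]1CO`: C5-C9 forms and N3-C2 forms. Each product is a ring of five atoms, C5 keeps its acetyl group, C2-C9 drops from a triple to a double bond, and C5-N6 drops to a single bond. In the product of path 1 the methyl-bearing C2 stands next to C5 and the hydroxymethyl-bearing C9 stands next to N3. In the product of path 2 these neighbours are exchanged.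

From the structures alone, what might separate the two? The forecaster reasoned that neither alkyne substituent would bias the orientation strongly. It reasoned that placing the hydroxymethyl group beside the acetyl-bearing carbon would carry a penalty. The forecaster reasoned that path 1 would avoid that penalty but that its hydroxyl would find no good partner near N3. On path 2 the hydroxyl should reach the carbonyl oxygen across the forming C5-C9 bond. That attractive contact should outweigh the penalty. The forecaster expected that path 2 would have the lower barrier.

Unless the sentence names something else, read every energy as electronic energy at ωB97M-V/def2-TZVP on geometries from B3LYP-D3(BJ)/def2-SVP in the gas phase and every barrier as measured from the separated molecules. On the question of the barriers, the blind forecast that path 2 would have the lower barrier holds: the barrier in electronic energy above the separated molecules at ωB97M-V/def2-TZVP//B3LYP-D3(BJ)/def2-SVP in the gas phase on path 2, 15.5 kcal/mol, is lower than that on path 1, 18.8 kcal/mol. The blind forecast of 2.0 kcal/mol for the gap by which path 2 would lie below the other, both barriers taken in electronic energy above the separated molecules at ωB97M-V/def2-TZVP//B3LYP-D3(BJ)/def2-SVP in the gas phase, came out 1.3 kcal/mol too small, which counts as a hit.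

What do the two transition states look like? In each, the reacting atoms form a ring of five atoms, and the carbonyl group on C5 is s-trans. On path 1 the optimised structure has 2.27 Å for C5-C2 and 2.21 Å for N3-C9 at the transition state of path 1. Path 2 has 2.23 Å for C5-C9 and 2.24 Å for N3-C2 at the transition state of path 2.

How far have the bonds come at these points? Bond orders are Wiberg bond orders in the IAO basis, at B3LYP-D3(BJ)/def2-SVP. The transition state is early in both paths. Set side by side, the two paths are about the same in the mean share of their change in bond order that the two forming bonds have made and the synchronicity, all at the transition state.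

Where does that leave the two rivals? Path 2 is favoured over path 1, of the paths computed. For the size of the gap, the barrier in electronic energy above the separated molecules at ωB97M-V/def2-TZVP//B3LYP-D3(BJ)/def2-SVP in the gas phase of path 2 lies 3.3 kcal/mol below that of path 1.

What of the other side of the barriers? For the products, the reaction energy in electronic energy between the separate, relaxed molecules of the two sides at ωB97M-V/def2-TZVP//B3LYP-D3(BJ)/def2-SVP in the gas phase on path 1, -50.3 kcal/mol, is higher than that on path 2, -52.8 kcal/mol.

A last question remains: how do the two barriers look at the level used for the geometries? The barrier in electronic energy above the separated molecules at B3LYP-D3(BJ)/def2-SVP in the gas phase on path 2, 9.1 kcal/mol, is lower than that on path 1, 14.7 kcal/mol.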